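`CO[C:1](=[CH2:4])[CH2:5][O:8][CH-:9][c:3]1ccccc1`

Notes to self on this step. On seeing the structures, the forecaster thought of a single sigmatropic shift, with the carbanion at C9 attacking the alkene end C4 and the ether bond C5-O8 cleaving along the way. The forecaster reasoned that the phenyl ring would delocalize the carbanion at C9, and that this would temper its nucleophilicity and raise the barrier. The driving force was expected to be strong because a carbon-carbon sigma bond would replace a carbon-oxygen bond, which the forecaster mistook for the weaker kind of bond, though the two kinds are typically similar in strength. The charge would also move from carbon to the more accommodating oxygen. The forecaster inferred a reactant-like transition state from that driving force. The forming C4-C9 bond should still be long, and C5-O8 should be only modestly stretched past its equilibrium length. The forecaster guessed a value for the barrier and a value for each of these two distances, and it concluded that the transition state would be early.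

Now the drawn structures. The reactant is `[CH2:4]=[C:1]([CH2:5][O:8][CH-:9][c:3]1ccccc1)OC`, with the formal negative charge on C9. C9 is bonded to O8 and to C3, the ring carbon of the phenyl group. O8 is bonded to C5, C5 to C1, and C1 carries the methoxy group and the double bond to C4. The product is `[CH2:5]=[C:1]([CH2:4][C@H:9]([O-:8])[c:3]1ccccc1)OC`, with the negative charge on O8. Between the two, the C4-C9 bond forms, the C5-O8 bond breaks, C1-C5 rises to a double bond and C4-C1 drops to a single bond.

Start with the saddle point, which has a single imaginary frequency of 458i cm-1. The new carbon-carbon bond ends up with a C4-C9 distance of 1.60 Å at the product end of the path. Going back along the path, the calculation has a C4-C9 distance of 3.04 Å at the transition state. The forecast of 2.25 Å for C4-C9 was 0.79 Å too short. The breaking bond begins with a C5-O8 distance of 1.42 Å at the reactant end of the path, and the stretch comes to a C5-O8 distance of 1.73 Å at the transition state. The forecast of 1.95 Å for C5-O8 was 0.22 Å too long.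

Next, the height of the climb. Barriers are counted from the minimum at the reactant end of the path; unless something else is named they are given in electronic energy, in the gas phase, at ωB97M-V/def2-TZVP//B3LYP-D3(BJ)/def2-SVP. The calculation gives an 11.3 kcal/mol barrier in electronic energy above the minimum at the reactant end of the path at ωB97M-V/def2-TZVP//B3LYP-D3(BJ)/def2-SVP in the gas phase. The blind forecast of 15.0 kcal/mol for the barrier in electronic energy above the minimum at the reactant end of the path at ωB97M-V/def2-TZVP//B3LYP-D3(BJ)/def2-SVP in the gas phase was 3.7 kcal/mol too high. For the step as a whole, the computed figure is a -26.4 kcal/mol reaction energy in electronic energy between the minima at the two ends of the path at ωB97M-V/def2-TZVP//B3LYP-D3(BJ)/def2-SVP in the gas phase.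

What does the path look like between those ends? The path runs in two stages through a single transition state, with no minimum between them. Charges are IAO charges and bond orders are Wiberg bond orders in the IAO basis, at B3LYP-D3(BJ)/def2-SVP. Along the path C5-O8 changes before C4-C9. In the motion across the saddle point, of the stretching of the two forming and breaking bonds in the imaginary mode, C5-O8 makes up 100%.

Bond by bond, the two that are made and broken carry a C4-C9 bond order of 0.10 at the transition state and a C5-O8 bond order of 0.62. The chain around C1 and the link to the ring have a C1-C5 bond order of 1.17, a C4-C1 bond order of 1.67 and a C9-C3 bond order of 1.32.

Charges go in pairs. For the carbon with the drawn negative charge, the calculation has C9 with a charge of -0.21 e at the reactant end of the path and C9 with a charge of -0.09 e at the transition state. The carbon end of the ether bond pairs C5 with a charge of -0.06 e at the reactant end of the path with C5 with a charge of -0.18 e at the transition state. Its oxygen end pairs O8 with a charge of -0.40 e at the reactant end of the path with O8 with a charge of -0.42 e at the transition state.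

Last question: how far has each bond come? At the transition state, C4-C9 is less advanced than C5-O8, with a synchronicity of 0.47 at the transition state. C4-C9 has made 11% of its change in bond order at the transition state, and C5-O8 has made 35% of its change in bond order. The two forming and breaking bonds have made 23% of their change in bond order on average. The blind forecast that the transition state would be early holds: this is an early transition state.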